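The reactant is an open chain in which a quaternary carbon bears two methyl groups, an aldehyde group and the substituted nitrogen of a urea group: `C[C:9](C)(N[C:2](=O)[NH2:5])[CH:7]=O>>C[C:9]1(C)N[C:2]1=O.O=[CH:7][NH2:5]`. The products are a three-membered lactam ring and formamide. Two bonds form, C9-C2 and N5-C7, and two bonds break, C9-C7 and C2-N5; the reacting atoms make up a ring of four atoms at the transition state. In the calculation, at the product end of the path the product molecules lie side by side in one complex.

Reactant end of the path, transition state, product end: in that order, the Wiberg orders (IAO basis, at B3LYP-D3(BJ)/def2-SVP) of the bonds that change: C9-C2 0.00, 0.45, 0.91; N5-C7 0.00, 0.82, 1.27; C9-C7 0.93, 0.19, 0.00; C2-N5 1.17, 0.75, 0.00. C9-C7 joins the quaternary carbon to the aldehyde carbon, and C2-N5 joins the urea carbonyl carbon to the terminal amino group; of the bonds that form or break, C9-C7, which breaks, has come furthest at the transition state, 80% of its change in bond order, and C2-N5, which breaks, least, 36%. The synchronicity at the transition state is 0.83: it is counted over the bonds that form or break (C9-C2, N5-C7, C9-C7 and C2-N5), and 1 would mean that all of them have gone through the same share of their change in bond order.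

In e, and once more in the order reactant end of the path, transition state, product end, the labelled atoms bear these IAO charges, at B3LYP-D3(BJ)/def2-SVP: C9 0.10, -0.02, 0.09; C7 0.26, 0.29, 0.32; N5 -0.52, -0.29, -0.48; C2 0.50, 0.46, 0.43. N5 is the nitrogen of the terminal amino group, which ends up in formamide, and C9 is the quaternary carbon, which stays with its two methyl groups in the lactam ring; at the transition state N5 is more positive than at the reactant end of the path, by 0.23 e, and than at the product end, by 0.19 e; at the transition state C9 is more negative than at the reactant end of the path, by 0.12 e, and than at the product end, by 0.11 e. Signs left aside, there is less charge on the labelled atoms at the transition state than at the reactant end of the path or at the product end. Reactant end of the path, transition state, product end: in that order, the sum of the Wiberg orders of the changing bonds that end at one atom: N5 (N5-C7 and C2-N5): 1.17, 1.57, 1.27, the transition state's the highest of the three; C9 (C9-C2 and C9-C7): 0.93, 0.64, 0.91, the transition state's the lowest of the three. Of every 100 labelled nitrogen and oxygen atoms, in the steps computed for this set as this one was, that have two or more changing bonds and are more positive at the transition state than at either end of the path, the sum of these bonds' orders is highest at the transition state, by 0.10 or more against both ends, in 97, neither highest nor lowest by that much in 2, and lowest in 1; N5 is one of the 97 with the highest sum at the transition state. For the exchange of the aldehyde carbon C7 and the carbonyl carbon C2 between C9 and N5, the calculation gives an 82.2 kcal/mol barrier in electronic energy above the minimum at the reactant end of the path at ωB97M-V/def2-TZVP//B3LYP-D3(BJ)/def2-SVP in the gas phase.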